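Let us put the two structures on the board and read them before we touch any energy. The hydrogen member is `O=c1o[cH:3][cH:8][cH:7][cH:5]1.[CH:4]#[CH:1]>>O=C1O[C@H:3]2[CH:8]=[CH:7][C@@H:5]1[CH:4]=[CH:1]2`. The methylthio member is `O=c1o[cH:3][cH:8][cH:7][cH:5]1.CS[C:4]#[CH:1]>>CS[C:4]1=[CH:1][C@H:3]2OC(=O)[C@@H:5]1[CH:7]=[CH:8]2`. Both start from the same ring, `O=c1[cH:5][cH:7][cH:8][cH:3]o1`, and in that ring C5 stands next to the carbonyl carbon, while C3 stands next to the ring oxygen. Facing them is the alkyne, with C4 and C1 as its two carbons. We must form two bonds, C5-C4 and C3-C1, while C4-C1 drops from a triple to a double bond, and in the ring C7-C8 rises to a double bond as C5-C7 and C3-C8 drop to single bonds. The one change sits on C4, an atom that gains a bond: the methylthio member carries that group on C4, and the hydrogen member carries hydrogen there. C1 keeps its hydrogen in both.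

The forecaster reasoned that the ester group would leave the ring poor in electrons and that the ring would run best with an electron-rich partner. A sulfur group on the alkyne should push electrons in and shrink the orbital gap to the ring. The forecaster expected some cost at the forming C5-C4 bond from the size of the group. It judged that the electronic gain would outweigh that cost. The forecaster concluded that the methylthio member would have the lower barrier and put a figure on the gap.

Now the energies: barriers are counted from the separated molecules; unless something else is named they are given in electronic energy, in the gas phase, at ωB97M-V/def2-TZVP//B3LYP-D3(BJ)/def2-SVP. The blind forecast that the methylthio member would have the lower barrier holds: the barrier in electronic energy above the separated molecules at ωB97M-V/def2-TZVP//B3LYP-D3(BJ)/def2-SVP in the gas phase for the hydrogen member, 23.3 kcal/mol, is higher than that for the methylthio member, 21.8 kcal/mol. On the size of the gap, the blind forecast of 3.0 kcal/mol for the gap by which the methylthio member would lie below the other, both barriers taken in electronic energy above the separated molecules at ωB97M-V/def2-TZVP//B3LYP-D3(BJ)/def2-SVP in the gas phase, came out 1.5 kcal/mol too large, which counts as a hit. With the methylthio group on C4 as the one change in the structure, the barrier in electronic energy above the separated molecules at ωB97M-V/def2-TZVP//B3LYP-D3(BJ)/def2-SVP in the gas phase of the methylthio member lies 1.5 kcal/mol below that of the hydrogen member.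

Now we look at each transition state, one forming bond at a time. The group stands on C4. The next bond to ask about is C5-C4. C5-C4 at the transition state of the hydrogen member, 2.27 Å, is shorter than that bond at the transition state of the methylthio member, 2.50 Å. Now we cross the ring to the other forming bond, C3-C1. C3-C1 at the transition state of the methylthio member, 2.04 Å, is shorter than that bond at the transition state of the hydrogen member, 2.18 Å. Inside each member we can set the two bonds side by side. C5-C4 at the transition state of the hydrogen member, 2.27 Å, is longer than C3-C1, 2.18 Å, and C3-C1 at the transition state of the methylthio member, 2.04 Å, is shorter than C5-C4, 2.50 Å.

To see how far each bond has come we need bond orders, and the bond orders are of Wiberg's kind, in the IAO basis, at B3LYP-D3(BJ)/def2-SVP. The share of its change in bond order that C5-C4 has made at the transition state of the methylthio member, 23%, is smaller than that at the transition state of the hydrogen member, 32%. The share of its change in bond order that C3-C1 has made at the transition state of the methylthio member, 42%, is larger than that at the transition state of the hydrogen member, 36%. At the transition state of the methylthio member, C3-C1 is further along than C5-C4. As for the place on the path, the transition state is early in both members. Where the step ends, the reaction energy in electronic energy between the separate, relaxed molecules of the two sides at ωB97M-V/def2-TZVP//B3LYP-D3(BJ)/def2-SVP in the gas phase for the hydrogen member, -39.2 kcal/mol, is higher than that for the methylthio member, -41.4 kcal/mol. A last pair of barriers belongs on the board: the barrier in electronic energy above the separated molecules at B3LYP-D3(BJ)/def2-SVP in the gas phase for the methylthio member, 17.0 kcal/mol, is lower than that for the hydrogen member, 19.6 kcal/mol.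

Does the C3-C1 distance at the transition state go along with the barrier here?

In this pair the lower barrier in electronic energy above the separated molecules at ωB97M-V/def2-TZVP//B3LYP-D3(BJ)/def2-SVP in the gas phase goes with the shorter C3-C1 distance at the transition state.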